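The question: which bonds differ between the two sides of `CN1[CH2:9][C:5](C(C)(C)C)=[C:2](C)[CH2:4]1>>Cn1[cH:9][c:5](C(C)(C)C)[c:2](C)[cH:4]1.[H][H]`, and between which named atoms? The answer starts from the groups of the reactant, `C[C:2]1=[C:5](C(C)(C)C)[CH2:9]N(C)[CH2:4]1`: a tert-butyl group stands on C5, next to the reacting carbon C9; a methyl group stands on C2, next to the reacting carbon C4; and a further methyl group stands on the ring nitrogen, the one ring atom without a label, which joins C9 and C4.

The step drawn here, read from left to right, is a loss of dihydrogen from a five-membered ring (a 1,4-elimination across the ring).

In the reactant, C9 and C4 each carry two hydrogens: H9 is one of the pair on C9, and H4 is one of the pair on C4. C5 and C2 carry no hydrogen. The product side holds two molecules. One is `[H][H]`, dihydrogen, made of H9 and H4. The other is `C[c:2]1[cH:4]n(C)[cH:9][c:5]1C(C)(C)C`, a pyrrole ring in which C9 and C4 carry one hydrogen each. Two bonds break, H9-C9 and C4-H4. One bond forms, H9-H4, between hydrogens drawn on separate carbons of the reactant. The double bond of the reactant ring is C5-C2, and on the product side C5-C2 drops to a single bond, while C9-C5 and C2-C4 rise to double bonds in the pyrrole's Kekulé form.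

A reaction energy here is the product side's energy less the reactant side's, taken between the separate, relaxed molecules of the two sides; the geometries, the harmonic frequencies and the energies all come from one level, B3LYP-D3(BJ)/def2-SVP in the gas phase; the class is one in which one molecule becomes two. This step's reaction energy is 4.7 kcal/mol in electronic energy and -2.9 kcal/mol with zero-point energy: a correction of -7.6 kcal/mol. Every vibration keeps some energy even at absolute zero, its zero-point energy; two molecules made from one have fewer vibrations together than the one had. Leaving the class aside and counting all 8,144 computed steps in which one molecule becomes two, none larger than 24 non-hydrogen atoms, the median of the corrections is -3.8 kcal/mol and four in five fall between -5.0 kcal/mol and -2.4 kcal/mol; for any such step of a class not counted here: take 3.8 kcal/mol off its electronic reaction energy; margin 1.4 kcal/mol. For the 210 steps counted in this class alone the correction has a median of -7.7 kcal/mol and spans -8.9 kcal/mol to -7.6 kcal/mol in four cases of five; this step lies at the upper end of that range. To estimate the reaction energy with zero-point energy of a further step of this class, take 7.7 kcal/mol off its electronic reaction energy and allow 1.2 kcal/mol (how far that range reaches from its median); what the margin covers is the correction's spread, not the error of a reaction energy. On this step, by the count of molecules alone, 4.7 kcal/mol less 3.8 kcal/mol gives 0.9 kcal/mol, 3.8 kcal/mol from the computed -2.9 kcal/mol: outside the count's margin of 1.4 kcal/mol. By the class's rule the estimate is 4.7 kcal/mol less 7.7 kcal/mol, or -3.0 kcal/mol: a gap of 0.1 kcal/mol to the computed -2.9 kcal/mol, inside that rule's margin of 1.2 kcal/mol; the nearer estimate is the class's.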